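`C[CH2:3][OH:8].COC(=O)OC[CH:4]=[O:6]`

Start with the bonds: H3-C4 and H8-O6 have to be made, and H3-C3 and O8-H8 have to be broken, in this reaction: `C[CH2:3][OH:8].COC(=O)OC[CH:4]=[O:6]>>C[CH:3]=[O:8].COC(=O)OC[CH2:4][OH:6]`. As drawn, from left to right, this step is an uncatalysed transfer of two hydrogens from an alcohol to a carbonyl group. What are the two molecules on the left? One is ethanol: its carbon C3 carries a methyl group, the oxygen O8 with its hydrogen H8, and two hydrogens, one of them H3. The other is a methyl carbonate whose second ester oxygen is tied to a methylene group. That methylene group carries the aldehyde carbon C4, which has one hydrogen of its own and a double bond to O6. Where does each hydrogen go? H3 leaves C3 and passes to C4, a carbon-to-carbon transfer of hydrogen. H8 leaves O8 and passes to O6. And the two carbon-oxygen bonds? C3-O8 rises to a double bond, and the product from ethanol is acetaldehyde. C4-O6 drops to a single bond, and O6 in the other product is a hydroxyl oxygen on C4, now a methylene carbon. The structures are the gas-phase ones throughout, and a solvent model is laid on them in single-point calculations; the zero of every barrier is the separated molecules; one level serves throughout, B3LYP-D3(BJ)/def2-SVP, and the energies are electronic. This step's barrier stands at 21.7 kcal/mol in a conductor-like polarizable continuum model of acetonitrile and at 21.1 kcal/mol in the SMD (solvation model based on density) continuum model of acetonitrile: the change of model shifts the barrier by -0.6 kcal/mol. Looking at all 249 counted steps of this class, the barrier shifts by a median of -0.8 kcal/mol, in eight of ten steps by -1.0 kcal/mol to -0.5 kcal/mol; this step, itself counted, lies within that span. Where a further step of this class comes in, take 0.8 kcal/mol off the value in the conductor-like model of acetonitrile, and the result estimates that step's barrier in the SMD model of acetonitrile; the margin on that is 0.3 kcal/mol, the farthest that the span runs from its median; the margin is as wide as the shift scatters in the class and says nothing of a model's accuracy. For the step at hand, 21.7 kcal/mol less 0.8 kcal/mol gives 20.9 kcal/mol; the barrier computed in the SMD model of acetonitrile is 21.1 kcal/mol, a distance of 0.2 kcal/mol, inside the margin; without the 0.8 kcal/mol of the rule the gap is 0.6 kcal/mol. On the same geometries the more reliable ωB97M-V/def2-TZVP puts this step's gas-phase barrier 9.2 kcal/mol higher than B3LYP-D3(BJ)/def2-SVP does.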